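`CO[C@@H]1[C@H](C=O)[C@H:4]2[CH:8]=[CH:9][C@@H:6]1[C:3](=O)[O:7]2`

C6-C3 and C4-O7 are the two bonds that have to break in `CO[C@@H]1[C@H](C=O)[C@H:4]2[CH:8]=[CH:9][C@@H:6]1[C:3](=O)[O:7]2>>O=[C:3]=[O:7].CO[C@@H]1[C@H](C=O)[CH:4]=[CH:8][CH:9]=[CH:6]1`. No bond has to form between atoms that start apart. Among bonds already present, C6-C9 rises to a double bond, C8-C4 rises to a double bond and O7-C3 rises to a double bond, while C9-C8 drops to a single bond. The atoms C3 and O7, with the carbonyl oxygen on C3, depart as carbon dioxide. What stays behind is a six-membered carbon ring carrying a methoxy group and a formyl group on neighbouring carbons. The step drawn here, read from left to right, is a retro-Diels-Alder loss of carbon dioxide from the bicyclic adduct of a 2-pyrone and an alkene.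

Three things have to be known before any figure earns trust. How high is the saddle point? Does that height depend on the level of theory that reports it? Does the reaction energy keep one sign from level to level?

The level is B3LYP-D3(BJ)/def2-SVP in the gas phase, the energies are given in electronic energy and a barrier is counted from the reactant at its lowest located minimum, unless something else is named. The saddle point and the minima on both sides were optimised at B3LYP-D3(BJ)/def2-SVP, and each further level below is a single point on those geometries.

So how high is it? The calculation gives a 32.2 kcal/mol barrier at B3LYP-D3(BJ)/def2-SVP in the gas phase, in electronic energy, above the reactant at its lowest located minimum. And the step as a whole? Next to the barrier stands a reaction energy of -3.2 kcal/mol at B3LYP-D3(BJ)/def2-SVP in the gas phase, in electronic energy, between the separate, relaxed molecules of the two sides.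

Now keep the basis set and exchange the functional. On those geometries the calculation returns a 37.7 kcal/mol barrier at PBE0-D3(BJ)/def2-SVP//B3LYP-D3(BJ)/def2-SVP in the gas phase, in electronic energy, above the reactant at its lowest located minimum. Beside it comes a reaction energy of 4.3 kcal/mol at PBE0-D3(BJ)/def2-SVP//B3LYP-D3(BJ)/def2-SVP in the gas phase, in electronic energy, between the separate, relaxed molecules of the two sides. How large is the gap to the opening figure? Going from B3LYP-D3(BJ)/def2-SVP to PBE0-D3(BJ)/def2-SVP//B3LYP-D3(BJ)/def2-SVP, in electronic energy in the gas phase, raises the barrier, counted from the reactant at its lowest located minimum, by 5.5 kcal/mol.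

Next, functional and basis set are exchanged at once. On the same geometries the result is a 37.0 kcal/mol barrier at ωB97X-D/def2-TZVP//B3LYP-D3(BJ)/def2-SVP in the gas phase, in electronic energy, above the reactant at its lowest located minimum. For the two sides it brings a reaction energy of -7.6 kcal/mol at ωB97X-D/def2-TZVP//B3LYP-D3(BJ)/def2-SVP in the gas phase, in electronic energy, between the separate, relaxed molecules of the two sides. And the gap this time? Going from B3LYP-D3(BJ)/def2-SVP to ωB97X-D/def2-TZVP//B3LYP-D3(BJ)/def2-SVP, in electronic energy in the gas phase, raises the barrier, counted from the reactant at its lowest located minimum, by 4.8 kcal/mol.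

One functional remains, and it comes with two basis sets, so each must be asked for separately. With the first of them the calculation finds a 41.1 kcal/mol barrier at M06-2X/6-31G(d)//B3LYP-D3(BJ)/def2-SVP in the gas phase, in electronic energy, above the reactant at its lowest located minimum. Alongside stands a reaction energy of 2.5 kcal/mol at M06-2X/6-31G(d)//B3LYP-D3(BJ)/def2-SVP in the gas phase, in electronic energy, between the separate, relaxed molecules of the two sides. What is the gap here? Going from B3LYP-D3(BJ)/def2-SVP to M06-2X/6-31G(d)//B3LYP-D3(BJ)/def2-SVP, in electronic energy in the gas phase, raises the barrier, counted from the reactant at its lowest located minimum, by 8.9 kcal/mol.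

What does the second basis set return? The answer is a 38.7 kcal/mol barrier at M06-2X/6-311+G(d,p)//B3LYP-D3(BJ)/def2-SVP in the gas phase, in electronic energy, above the reactant at its lowest located minimum. For the two sides there is a reaction energy of -3.7 kcal/mol at M06-2X/6-311+G(d,p)//B3LYP-D3(BJ)/def2-SVP in the gas phase, in electronic energy, between the separate, relaxed molecules of the two sides. One gap is left to ask about. Going from B3LYP-D3(BJ)/def2-SVP to M06-2X/6-311+G(d,p)//B3LYP-D3(BJ)/def2-SVP, in electronic energy in the gas phase, raises the barrier, counted from the reactant at its lowest located minimum, by 6.5 kcal/mol.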